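Question: for the addition of `[CH2-]/[N+](C)=C/C#N` to `C=C[N+](=O)[O-]`, what does the phrase "the barrier" stand for once kind of energy and level of theory are named?

Read the structures as drawn. In `C/[N+:2]([CH2-:3])=[CH:1]\C#N`, C1 bears a cyano group and C3 is a methylene end with a formal negative charge; between them lies N2, which carries a methyl group and a formal positive charge. In `O=[N+]([O-])[CH:8]=[CH2:5]`, C8 bears the nitro group and C5 is an unsubstituted methylene end. C1-C5 forms and C3-C8 forms, and C5-C8 and C1-N2 each drop to a single bond. The product `CN1C[C@H]([N+](=O)[O-])C[C@@H]1C#N` is a five-membered ring. The transition state has the endo shape. How high does this saddle point lie, and how does the number depend on what is counted?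

One convention comes before any energy: unless something else is named, an energy here is an electronic energy at ωB97M-V/def2-TZVP on geometries from B3LYP-D3(BJ)/def2-SVP in the gas phase, and a barrier is counted from the separated molecules. For the bare electronic energy the calculation gives a barrier in electronic energy above the separated molecules at ωB97M-V/def2-TZVP//B3LYP-D3(BJ)/def2-SVP in the gas phase that comes to -6.8 kcal/mol.

Now the kind of energy, one after another. Zero-point energy is the vibrational energy that a molecule keeps even in its lowest vibrational state. Including it leads to a barrier in electronic energy with zero-point energy above the separated molecules at ωB97M-V/def2-TZVP//B3LYP-D3(BJ)/def2-SVP in the gas phase that comes to -4.9 kcal/mol. The next kind is the enthalpy, with a barrier in enthalpy above the separated molecules at ωB97M-V/def2-TZVP//B3LYP-D3(BJ)/def2-SVP in the gas phase that comes to -5.6 kcal/mol. Then comes the free energy, where the computed value is a barrier in free energy (harmonic, 1 atm) above the separated molecules at ωB97M-V/def2-TZVP//B3LYP-D3(BJ)/def2-SVP in the gas phase that comes to 8.0 kcal/mol. As for the size of that correction, going from electronic energy to free energy (harmonic, 1 atm) at B3LYP-D3(BJ)/def2-SVP in the gas phase raises the barrier, counted from the separated molecules, by 14.7 kcal/mol. With the low modes treated after Grimme, the same saddle point has a barrier in free energy (low modes after Grimme, 1 atm) above the separated molecules at ωB97M-V/def2-TZVP//B3LYP-D3(BJ)/def2-SVP in the gas phase that comes to 8.5 kcal/mol.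

What do other levels make of the same geometries? Side by side, on the geometries optimised at B3LYP-D3(BJ)/def2-SVP, the saddle point's and those of the minima on both sides, the barrier in electronic energy above the separated molecules in the gas phase comes to -10.4 kcal/mol at B3LYP-D3(BJ)/def2-SVP, -2.4 kcal/mol at B3LYP/6-31G(d), -7.1 kcal/mol at B3LYP-D3(BJ)/def2-TZVP, -7.1 kcal/mol at M06-2X/def2-TZVP and -6.8 kcal/mol at ωB97M-V/def2-TZVP. Against the geometry's own level, going from B3LYP-D3(BJ)/def2-SVP to B3LYP/6-31G(d)//B3LYP-D3(BJ)/def2-SVP, in electronic energy in the gas phase, raises the barrier, counted from the separated molecules, by 8.0 kcal/mol. Likewise, going from B3LYP-D3(BJ)/def2-SVP to B3LYP-D3(BJ)/def2-TZVP//B3LYP-D3(BJ)/def2-SVP, in electronic energy in the gas phase, raises the barrier, counted from the separated molecules, by 3.4 kcal/mol, and going from B3LYP-D3(BJ)/def2-SVP to M06-2X/def2-TZVP//B3LYP-D3(BJ)/def2-SVP, in electronic energy in the gas phase, raises the barrier, counted from the separated molecules, by 3.3 kcal/mol.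

What remains is the standard state, and for it the answer quotes a barrier in free energy (harmonic, 1 M) above the separated molecules at ωB97M-V/def2-TZVP//B3LYP-D3(BJ)/def2-SVP in the gas phase that comes to 6.1 kcal/mol.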